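What happens between these two molecules, and how high is the barrier?

Good question. Let us start from the reaction as drawn: `COc1ccc([C:3]#[N+:2][CH2-:7])cc1.FC(F)(F)C[C:9]#[CH:6]>>COc1ccc([C:3]2=[N:2][CH2:7][C:9](CC(F)(F)F)=[CH:6]2)cc1`

Read the left partner from its aryl end. A benzene ring carrying a methoxy group sits on C3. C3 is triple-bonded to N2, which bears the formal plus charge, and N2 is joined to C7, a methylene end with the formal minus charge. The right partner is a terminal alkyne. C6 carries a hydrogen, and C9 carries a methylene group that leads on to the trifluoromethyl group. So the two ends of the left partner differ, and the two ends of the alkyne differ as well.

Now compare the two sides of the arrow. There are two separate molecules on the left and one on the right. C3-C6 forms, and C7-C9 forms. The triple bond between C6 and C9 is drawn as a double bond on the right, and so is the triple bond between C3 and N2. N2 and C7 have both lost their formal charges there. The product as drawn holds a five-membered ring. Walk round it and you pass C3, N2, C7, C9 and C6, then come back to C3. C6 lies between C3 and C9. C3 keeps the methoxyphenyl ring, C9 keeps the side chain with the trifluoromethyl group, C6 keeps its hydrogen, and C7 keeps its two hydrogens. The drawing leaves the benzene ring and the trifluoromethyl group as they were.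

As drawn, from left to right, this step is a 1,3-dipolar cycloaddition of a nitrile ylide to an alkyne.

The two new bonds to watch are C3-C6 and C7-C9. Energies are given in electronic energy at B3LYP-D3(BJ)/def2-SVP in the gas phase, unless something else is named, and a barrier is counted from the complex of the two partners. Bond orders are Wiberg bond orders in the IAO basis. The path runs in one stage.

Where does the transition state lie? The transition state comes at 30% of the stretch of the path in which the bonds change. How far have the bond changes come there? Judged by how far the bond changes have come at the transition state, 18% on average (under 40% early, over 60% late), the transition state is early; the per cent of the stretch says where it lies on the way, which is another measure. How high does the transition state stand? The calculation puts the climb at a barrier of 9.7 kcal/mol in electronic energy above the complex of the two partners at B3LYP-D3(BJ)/def2-SVP in the gas phase. A second level gives a barrier of 11.3 kcal/mol in electronic energy above the complex of the two partners at ωB97M-V/def2-TZVP//B3LYP-D3(BJ)/def2-SVP in the gas phase.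

Now look at the two pairs of atoms that are joined in the ring, C3 with C6 and C7 with C9: 49% into the stretch of the path in which the bonds change, the electronic energy at B3LYP-D3(BJ)/def2-SVP in the gas phase stands at 4.4 kcal/mol above the complex of the two partners; C3-C6 is 2.25 Å long (bond order 0.46), C7-C9 is 2.24 Å long (0.45).

Stay with those same two pairs, C3 with C6 and C7 with C9: 97% into that stretch the energy stands at -56.1 kcal/mol; C3-C6 is 1.70 Å long (bond order 0.98), C7-C9 is 1.55 Å long (0.98).

The point at 97% of that stretch is not the path's end: its energy stands 32.9 kcal/mol above the minimum at the product end of the path. The step has a reaction energy of -89.0 kcal/mol in electronic energy between the minima at the two ends of the path at B3LYP-D3(BJ)/def2-SVP in the gas phase.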